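Two bonds concern you in `c12[n:4]cnc(N3CCC4(CC[C@@H](C(=O)N(C)C)CN4)CC3)c2nc[nH]1.[CH2:8](c1ccc(cc1)F)[Br:5]>>N1C[C@H](C(N(C)C)=O)CCC21CCN(c1nc[n+:4](c3c1nc[nH]3)[CH2:8]c1ccc(F)cc1)CC2.[Br-:5]`: N4-C8 has to form and C8-Br5 has to break.

As drawn, the step is an SN2 attack on an alkyl halide by a pyridine-type ring nitrogen.

What can you read off the drawing? N4 stands in the six-membered ring of a fused pair of rings, right beside a carbon shared with the five-membered ring. C8 is the methylene carbon between the fluorophenyl ring and Br5. In the product, N4 carries the fluorobenzyl group and a positive formal charge, and Br5 stands alone as bromide.

Now three questions, all about one saddle point. How high is the barrier of this step? In which kind of energy do you quote it? And from which zero do you count it? Keep all three open for a moment.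

From here on, barriers count from the isolated molecules, as gas-phase electronic energy, unless said otherwise. Both geometries and energies were produced by OrbMol v2, which is a neural network potential.

Begin with the bare electronic energy. What does the saddle point cost? The computation shows a barrier of 21.9 kcal/mol, in electronic energy, above the separated molecules. The path began from one starting conformer.

Next, change the kind of energy and leave the zero alone. What happens on the step to free energy? The barrier counted from the isolated molecules climbs by 14.9 kcal/mol as free energy (1 atm, 298 K, Grimme's treatment of low modes) is used instead of electronic energy. And what are those low modes after Grimme? Each vibration's entropy is placed between that of a harmonic oscillator and that of a free rotor, the softer vibrations closer to the rotor, while zero-point energy and enthalpy stay harmonic. The same saddle point then stands at a barrier of 36.8 kcal/mol, in free energy, above the separate molecules.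

Now keep the saddle point and move the zero. Where else can your count begin? The calculation offers a second zero beside the separated molecules. Counting from the two partners' complex instead of the separated molecules puts 12.6 kcal/mol on the electronic barrier. Seen from there, the saddle point shows a barrier of 34.5 kcal/mol, in electronic energy, above the complex of the two partners. Do you want the same view in free energy? You get a barrier of 35.1 kcal/mol, in free energy, above the complex of the two partners. The potential stands in for ωB97M-V/def2-TZVPD.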